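`C[c:6]1o[cH:1][c:4](O)[c:8]1C`

Methyl groups sit on C6 and C8, a hydroxyl group sits on C4, and C1 carries one hydrogen in the step `C[c:6]1o[cH:1][c:4](O)[c:8]1C>>C[C@:6]12O[C@H:1]1[C:4](O)=[C:8]2C`. The steps of one class all share one pattern of changing bonds between the same elements; in this step a carbon-carbon bond forms, an aromatic carbon-carbon bond becomes a double bond, two aromatic carbon-carbon bonds become single bonds and two aromatic carbon-oxygen bonds become single bonds; the members are steps that start from one molecule, taken from a public data set and computed anew. Of a structure only the changing bonds, and which of them have an atom in common, decide on membership; 10 non-hydrogen atoms is the largest member's size.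

What is the starting molecule? It is a furan, a five-membered aromatic ring of four carbons and one oxygen. The oxygen stands between C1 and C6, while C4 and C8 are the neighbouring ring carbons on the far side from it.

Which bonds change between the labelled atoms? C6 and C1 are both bonded to the oxygen but have no bond to each other in the reactant. The C6-C1 bond forms across the ring. C4-C8 rises to a double bond. C4-C1 drops to a single bond, and C6-C8 drops to a single bond.

What is new in the product? It is a bicyclic molecule in which a three-membered ring of C6, C1 and the oxygen shares an edge with a four-membered carbon ring. C6 now bears its methyl group, the oxygen, C1 and C8, and C1 bears its hydrogen, the oxygen, C6 and C4. C4 and C8 hold the hydroxyl and methyl groups on the double bond of the four-membered ring.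

The geometries come from B3LYP-D3(BJ)/def2-SVP; the barriers, electronic energies in the gas phase, count from the minimum at the reactant end of the path. Between B3LYP-D3(BJ)/def2-SVP and ωB97M-V/def2-TZVP this step's barrier moves by -2.5 kcal/mol: from 97.6 kcal/mol to 95.1 kcal/mol. Among the 61 steps of its class computed alike the median move is -2.3 kcal/mol; between -3.2 kcal/mol and -1.2 kcal/mol lie eight of ten: this step lies inside that span. To estimate the barrier at ωB97M-V/def2-TZVP of a next step computed alike, take its barrier at B3LYP-D3(BJ)/def2-SVP, add the median of the class and keep 1.1 kcal/mol as allowance; eight of ten or more of the counted steps lay inside. Taken as it is, this step's barrier at B3LYP-D3(BJ)/def2-SVP misses the one at ωB97M-V/def2-TZVP by 2.5 kcal/mol; once the median is added the distance is 0.2 kcal/mol (the sum: 95.3 kcal/mol): within the allowance. This step belongs to the 61 steps counted.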